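I look at the drawing before anything else. The reactant is `COC(OC)[C@H:8]([CH:3]=[CH2:9])[N+:7](C)(C)[O-:6]`. C8 is a stereocentre with a hydrogen and three groups on it. One is the nitrogen N7, one is the vinyl group, and one is a dimethoxymethyl group. N7 bears two methyl groups and the oxygen O6. N7 carries the formal plus charge and O6 the formal minus charge. The vinyl group is C3 with its methylene end C9. O6 is joined to N7, N7 to C8, C8 to C3, and C3 to C9. That is a chain of five atoms with O6 at one end and C9 at the other.

Now the change. One path is drawn as `COC(OC)[C@H:8]([CH:3]=[CH2:9])[N+:7](C)(C)[O-:6]>>COC(OC)/[CH:8]=[CH:3]/[CH2:9][O:6][N:7](C)C`. I commit to what it says. C9-O6 forms. C8-N7 breaks. C3-C8 rises to a double bond. C9-C3 drops to a single bond. The other path is drawn as `COC(OC)[C@H:8]([CH:3]=[CH2:9])[N+:7](C)(C)[O-:6]>>COC(OC)/[CH:8]=[CH:3]\[CH2:9][O:6][N:7](C)C`. The atoms and the bonds are the same. The fork lies in the name of the new alkene alone: E-alkene on one path, Z-alkene on the other. In both products the dimethoxymethyl group stands on C8 and the methylene C9 stands on C3.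

What should the dimethoxymethyl group do on each path? The forecaster reasoned that on the E-alkene path this group would stay clear of the two methyl groups on N7. The forecaster reasoned that on the Z-alkene path it would have to tuck over the forming ring next to those methyl groups. The forecaster argued that nothing electronic would tell the two paths apart. The forecaster expected that the E-alkene path would have the lower barrier. The forecaster guessed a size for that gap as well.

Energies are given in electronic energy at ωB97M-V/def2-TZVP//B3LYP-D3(BJ)/def2-SVP in the gas phase and a barrier is counted from the reactant at its lowest located minimum, unless something else is named. For the two barriers, the blind forecast that the E-alkene path would have the lower barrier holds: the barrier in electronic energy above the reactant at its lowest located minimum at ωB97M-V/def2-TZVP//B3LYP-D3(BJ)/def2-SVP in the gas phase on the Z-alkene path, 26.9 kcal/mol, is higher than that on the E-alkene path, 19.9 kcal/mol. The blind forecast of 2.5 kcal/mol for the gap by which the E-alkene path would lie below the other, both barriers taken in electronic energy above the reactant at its lowest located minimum at ωB97M-V/def2-TZVP//B3LYP-D3(BJ)/def2-SVP in the gas phase, came out 4.5 kcal/mol too small.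

In the calculation, the barrier in electronic energy above the reactant at its lowest located minimum at ωB97M-V/def2-TZVP//B3LYP-D3(BJ)/def2-SVP in the gas phase of the E-alkene path lies 7.0 kcal/mol below that of the Z-alkene path. The E-alkene path is favoured over the Z-alkene path, of the paths computed. I take a second look at the same pair. The barrier in electronic energy above the reactant at its lowest located minimum at B3LYP-D3(BJ)/def2-SVP in the gas phase on the E-alkene path, 8.9 kcal/mol, is lower than that on the Z-alkene path, 15.8 kcal/mol. Then the ends of the paths. The reaction energy in electronic energy between the reactant and the product, each at its lowest located minimum at ωB97M-V/def2-TZVP//B3LYP-D3(BJ)/def2-SVP in the gas phase on the Z-alkene path, -12.2 kcal/mol, and that on the E-alkene path, -11.5 kcal/mol, are about the same.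

Now the saddle points. Charges are IAO charges and bond orders are Wiberg bond orders in the IAO basis, at B3LYP-D3(BJ)/def2-SVP. I take the E-alkene path to begin with. Its transition state has 2.27 Å for C9-O6 and 2.15 Å for C8-N7 at the E-alkene transition state. Which of the two bonds has moved on? C8-N7 is further along than C9-O6 at the E-alkene transition state. I do the same for the Z-alkene path. Its transition state has 2.29 Å for C9-O6 and 2.22 Å for C8-N7 at the Z-alkene transition state. Which bond has moved on here? At the Z-alkene transition state, C8-N7 is further along than C9-O6. Where does each saddle point lie between its two ends? The transition state is central in both paths.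

What do the two transition states share? The two paths are about the same in the C9-O6 distance, the charge on C9, the charge on C8, the charge on N7 and the charge on O6, all at the transition state. I set the breaking bond side by side. C8-N7 at the E-alkene transition state, 2.15 Å, is shorter than that bond at the Z-alkene transition state, 2.22 Å. And the bond lengths at the transition state: does the barrier go with one of them?

In this pair the lower barrier in electronic energy above the reactant at its lowest located minimum at ωB97M-V/def2-TZVP//B3LYP-D3(BJ)/def2-SVP in the gas phase goes with the shorter C8-N7 distance at the transition state.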